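Notes to self on this rearrangement, `[CH2:7]=[C:5](C)[CH2:6][S:3][C:8]#[N:1]` to `[CH2:6]=[C:5](C)[CH2:7][N:1]=[C:8]=[S:3]`. Start with what is drawn. C5 carries a methyl group and stands in the middle of a three-carbon unit. On one side of it is C7, a terminal methylene joined to C5 by a double bond. On the other side is C6, a methylene joined to C5 by a single bond and to sulfur. S3 sits on C6 and carries the cyano group, whose carbon C8 is triple-bonded to N1. In the product, nitrogen sits on C7 and the isothiocyanate group hangs there, while C6 has become the terminal methylene.

So one bond forms, N1-C7, and one breaks, S3-C6. Around them the rest shifts: C5-C7 drops to a single bond, C6-C5 rises to a double bond, C8-S3 rises to a double bond, and N1-C8 drops to a double bond. N1, C8, S3, C6, C5 and C7 are the reacting atoms, and at the transition state they form a ring of six atoms.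

From these structures one would expect a cyclic shift of electrons around those six atoms. The forecaster reasoned that no intermediate should appear, so the path would cross one saddle in one stage. The forecaster thought the carbon-sulfur bond long and weak, and it reasoned that sulfur should tolerate partial negative charge. S3-C6 should then stretch a long way before N1-C7 had closed much, with bond breaking running ahead of bond formation. The forecaster expected the isothiocyanate to lie below the thiocyanate, and that should pull the transition state toward the reactant side. The dissociative character should keep the geometry roughly midway, and the forecaster concluded that the transition state would be central. The forecaster judged that the barrier could be estimated from rearrangements of this type.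

Now walk the path. What follows is electronic energy at B3LYP-D3(BJ)/def2-SVP in the gas phase wherever nothing else is named, with each barrier counted from the minimum at the reactant end of the path. Also, by bond order is meant the Wiberg bond order in the IAO basis.

Start with the gap between N1 and C7 and the bond between S3 and C6 near the reactant end, where at 1% of the stretch of the path in which the bonds change the electronic energy at B3LYP-D3(BJ)/def2-SVP in the gas phase is 6.1 kcal/mol above the minimum at the reactant end of the path, with N1-C7 at 2.78 Å (bond order 0.02), S3-C6 at 1.97 Å (0.85).

Where does the transition state lie? The transition state lies at 47% of the stretch of the path in which the bonds change. The blind forecast that the transition state would be central holds: judged by how far the bond changes have come, the transition state is central.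

How high is that saddle? The climb to it comes out as a barrier in electronic energy above the minimum at the reactant end of the path at B3LYP-D3(BJ)/def2-SVP in the gas phase that comes to 19.3 kcal/mol. Right beside it stands a barrier in electronic energy above the minimum at the reactant end of the path at ωB97M-V/def2-TZVP//B3LYP-D3(BJ)/def2-SVP in the gas phase that comes to 27.4 kcal/mol. On the height of the saddle, the blind forecast of 24.0 kcal/mol for the barrier in electronic energy above the minimum at the reactant end of the path at B3LYP-D3(BJ)/def2-SVP in the gas phase lies 4.7 kcal/mol over the calculated value.

Beyond the saddle, the same two pairs of atoms are the ones to watch, and there at 74% of the stretch of the path in which the bonds change the electronic energy at B3LYP-D3(BJ)/def2-SVP in the gas phase is 9.2 kcal/mol above the minimum at the reactant end of the path, with N1-C7 at 1.66 Å (bond order 0.77), S3-C6 at 2.82 Å (0.08).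

Do the two bonds change together or one after the other? S3-C6 is half changed at 36% of the stretch of the path in which the bonds change, and N1-C7 is half changed at 59% of that stretch. At the transition state, N1-C7 is less advanced than S3-C6. The blind forecast that S3-C6 would change before N1-C7 along the path holds: along the path N1-C7 lags behind S3-C6.

Last, the overall shape of the path. The forecast that the path would run in one stage holds: the path runs in one stage.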